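Notes for later. Reading the drawing `C[C:2]1(C)[O:5][CH:8]=[C:4]1c1ccc(F)cc1>>C[C:2](C)=[C:4](c1ccc(F)cc1)[CH:8]=[O:5]`: C2 carries two methyl groups, C4 carries a para-fluorophenyl group, and C8 carries one hydrogen. The reactant is a four-membered ring holding one oxygen and one carbon-carbon double bond, a cyclic enol ether. Its connections: C2 is the saturated ring carbon, joined to O5 and to C4; O5 joins on to C8; C8 and C4 share the double bond. The one bond that breaks is O5-C2, the link between the ring oxygen and the carbon with the two methyl groups, and the ring opens there. O5-C8 rises to a double bond: C8 is now an aldehyde carbon, and O5 a carbonyl oxygen with no second carbon neighbour. C4-C2 rises to a double bond, the new alkene of the open-chain product. C8-C4 drops to a single bond: the aldehyde group now hangs off C4 as a substituent on that alkene.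

A card (the numbers of one class's reactions, counted together) of this reaction's class rests on 58 reactions that we have computed ourselves; each is, as drawn, a four-electron ring opening of a 2H-oxete; without exception they start from 2H-oxete, 3-methyl-2H-oxete, or a 2,2-dimethyl-2H-oxete with a group at position 3. All energies here are electronic, at ωB97M-V/def2-TZVP//B3LYP-D3(BJ)/def2-SVP in the gas phase, and a barrier is measured from the minimum at the reactant end of the path. Half of the card's barriers lie under 27.9 kcal/mol, half over it; the middle eight tenths reach from 25.6 kcal/mol to 30.1 kcal/mol. The card checks itself: one member is left out and estimated by the median of the rest, and so each in turn; the mean miss is 1.4 kcal/mol, and for 76% of the members the estimate comes within two kcal/mol. Estimated from the other members alone, this reaction's barrier is 27.9 kcal/mol. For this reaction the calculation gives a barrier of 28.4 kcal/mol. The range of eight in ten of the card's barriers has this one inside it. By 0.5 kcal/mol the estimate is too low: a miss smaller than the card's mean error, 1.4 kcal/mol. At the saddle point, for O5-C2 the card's middle eight tenths run from 2.06 Å to 2.12 Å, the card's estimate is 2.09 Å, the calculated length 2.08 Å.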